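The forecaster had the drawn structures, the bonds that change, the level and the medium in front of it, and it had no number from the calculation. It could read connections and formal charges, but it could not see a single energy or distance. The reader starts from the same place. The step as drawn is `COC(OC)[C@H:8]([CH:1]=[CH2:6])[N+:9](C)(C)[O-:4]>>COC(OC)/[CH:8]=[CH:1]/[CH2:6][O:4][N:9](C)C`. As drawn, from left to right, this step is a [2,3]-Meisenheimer rearrangement of an allylic amine oxide.

Read the left side atom by atom. C8 carries one hydrogen and three other partners: the acetal carbon with its two methoxy groups, the vinyl carbon C1, and the nitrogen N9. C1 is double bonded to C6, which is a methylene end. N9 carries two methyl groups, C8 and the oxygen O4, and it bears a formal positive charge, while O4 bears a formal negative charge. On the right side the nitrogen is neutral and keeps its two methyl groups. O4 now stands between N9 and C6, and the alkene now runs from C1 to C8, drawn trans. So C6-O4 forms and C8-N9 breaks in the same step, while C6-C1 drops to a single bond and C1-C8 rises to a double bond. The two methyl groups and the two methoxy groups stand outside these changes as drawn.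

The forecaster pictured a single cyclic transition state with no intermediate on the way. It reasoned that the polarised nitrogen-oxygen bond and the substituted carbon C8 should leave the two changing bonds close to each other in length at the saddle point. The forecaster argued that the acetal group should help C8-N9 break by stabilising partial negative or radical-like character at C8. The forecaster thought that attack at the unsubstituted terminal carbon C6 should be easy. From these points the forecaster expected a central transition state. For the height of the barrier, the forecaster argued that the charge-separated reactant should sit relatively high, and that the acetal group should lower the barrier slightly.

Now for the optimised structures, starting with the carbon-nitrogen bond. The geometries give C8-N9 at 1.57 Å at the reactant end of the path and C8-N9 at 2.15 Å at the transition state. The forecast of 2.12 Å for C8-N9 came out 0.03 Å too short, which counts as a hit. The new carbon-oxygen bond has its own pair of figures, with C6-O4 at 1.42 Å at the product end of the path and C6-O4 at 2.27 Å at the transition state. The forecast of 2.05 Å for C6-O4 came out 0.22 Å too short.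

The saddle point between the two ends carries a single imaginary frequency of 116i cm-1. Of the stretching of the two forming and breaking bonds in the imaginary mode, C6-O4 makes up 76%.

Next come the electrons. The charges are IAO charges and the bond orders are of Wiberg's kind, in the IAO basis, at B3LYP-D3(BJ)/def2-SVP. The two bonds drawn as made and broken stand at a C6-O4 bond order of 0.27 at the transition state and a C8-N9 bond order of 0.36. Along the carbon chain, the computed structure has a C1-C8 bond order of 1.35 and a C6-C1 bond order of 1.60. Measured against the two ends of the path, C6-O4 has covered 26% of the way to its product bond order, and C8-N9 has covered 58% of the way to its product bond order. The two forming and breaking bonds have made 42% of their change in bond order on average. The blind forecast that the transition state would be central holds: this is a central transition state. At the transition state, C6-O4 is less advanced than C8-N9.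

Where does the charge sit at these two points on the path? The drawn reactant has its formal charges on N9 and O4. These are the next atoms to read. The oxygen has -0.70 e on O4 at the reactant end of the path, beside -0.47 e on O4 at the transition state. The nitrogen has 0.28 e on N9 at the reactant end of the path, beside 0.19 e on N9 at the transition state. The two carbons at the ends of the three-carbon chain come next. The calculation places -0.05 e on C8 at the reactant end of the path, beside -0.14 e on C8 at the transition state. At the methylene end it places -0.25 e on C6 at the reactant end of the path, beside -0.20 e on C6 at the transition state.

That leaves the energy. Before any figure comes the convention: here the level is ωB97M-V/def2-TZVP//B3LYP-D3(BJ)/def2-SVP in the gas phase, energies are told in electronic energy and a barrier is measured from the reactant at its lowest located minimum, save where something else is named. Over the whole step the calculation arrives at a reaction energy of -11.5 kcal/mol between the reactant and the product, each at its lowest located minimum, in electronic energy at ωB97M-V/def2-TZVP//B3LYP-D3(BJ)/def2-SVP in the gas phase. Now the height of the saddle point. On the geometries optimised at B3LYP-D3(BJ)/def2-SVP, the saddle point's and those of the minima on both sides, the barrier in electronic energy above the reactant at its lowest located minimum in the gas phase comes to 8.9 kcal/mol at B3LYP-D3(BJ)/def2-SVP, 10.5 kcal/mol at B3LYP/6-31G(d), 11.9 kcal/mol at PBE0-D3(BJ)/def2-SVP, 18.0 kcal/mol at ωB97X-D/6-311+G(d,p) and 19.9 kcal/mol at ωB97M-V/def2-TZVP. The blind forecast of 22.0 kcal/mol for the barrier in electronic energy above the reactant at its lowest located minimum at ωB97M-V/def2-TZVP//B3LYP-D3(BJ)/def2-SVP in the gas phase came out 2.1 kcal/mol too high.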